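In `C=C(O)[CH:9](C)C[CH:8]1C[O:6]1>>C=C(O)[C:9]1(C)C[CH:8]1C[OH:6]`, C8-C9 and O6-H9 are the bonds to form, C9-H9 and C8-O6 the bonds to break. In this step a carbon-carbon bond forms, a hydrogen-oxygen bond forms, a carbon-hydrogen bond breaks and a carbon-oxygen bond breaks; the steps of its class, steps that start from one molecule, taken from two public data sets and computed anew, all share this pattern of bonds between the same elements. The class takes in which changing bonds share an atom and leaves out all else in a structure; in size the members go up to 10 non-hydrogen atoms. The reactant is an enol with an epoxide at the end of its chain. Its enol part is a terminal methylene doubly bonded to a carbon that carries a hydroxyl group, and that carbon is attached to C9. C9 is a tertiary carbon: besides H9 it bears a methyl group, the enol carbon and a methylene group. That methylene links C9 to C8. C8 is a member of the three-membered epoxide ring, whose other atoms are O6 and a further methylene carbon, and it bears one hydrogen of its own. At the saddle point C8, C9, H9 and O6 are the reacting atoms, a ring of four atoms. The product is a cyclopropane: C8-C9 closes a three-membered carbon ring with the linking methylene as its third member. C9 now bears the methyl group and the enol unit as its two substituents outside the ring, C8 bears a hydroxymethyl group, and O6 is the oxygen of that primary alcohol, with the former H9 on it. On geometries from B3LYP-D3(BJ)/def2-SVP throughout: electronic energies in the gas phase, with barriers from the minimum at the reactant end of the path. -3.1 kcal/mol: by so much this step's barrier moves from M06-2X/def2-TZVP, 70.9 kcal/mol, to ωB97M-V/def2-TZVP, 67.8 kcal/mol. Eight of ten of the 37 steps of its class computed alike show a move between -3.6 kcal/mol and -1.1 kcal/mol, with a median of -2.6 kcal/mol: this step lies inside that span. With the median of the class added, the barrier at M06-2X/def2-TZVP met the one at ωB97M-V/def2-TZVP within 1.5 kcal/mol in eight of ten or more of the counted steps; the same sum and allowance serve for a next step computed alike. With nothing added this step's barrier at M06-2X/def2-TZVP lies 3.1 kcal/mol from the one at ωB97M-V/def2-TZVP; the class's median brings it to 68.3 kcal/mol, which is 0.5 kcal/mol off: within the allowance. This step is one of the 37 steps counted.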